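`C[c:3]1nc[cH:7][n:1][n:5]1.COB(OC)[C:2]#[CH:6]`

Two carbon-carbon bonds have to be made in this step, C3-C2 and C7-C6, and two ring bonds have to be broken, C3-N5 and N1-C7: `C[c:3]1nc[cH:7][n:1][n:5]1.COB(OC)[C:2]#[CH:6]>>COB(OC)[c:2]1[c:3](C)nc[cH:7][cH:6]1.[N:1]#[N:5]`. The six-membered ring of `C[c:3]1nc[cH:7][n:1][n:5]1` holds N1 and N5 side by side; C3, which bears the methyl group, is bonded to N5, and C7, which bears a hydrogen, is bonded to N1. The partner `[CH:6]#[C:2]B(OC)OC` has a triple bond between C2 and C6: C2 bears the boron atom with its two methoxy groups, and C6 bears a hydrogen. Each new bond joins a ring carbon to an alkyne carbon, C3 to C2 and C7 to C6. Both bonds to be broken end at the ring nitrogens N5 and N1, and these two atoms stay bonded to each other. In `COB(OC)[c:2]1[cH:6][cH:7]cn[c:3]1C` the methyl group is still on C3 and the boron atom is still on C2, and the ring again has six members, with C2 and C6 in the places that N5 and N1 held. N1 and N5 leave the ring as `N#N`.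

As drawn, from left to right, this step is a Diels-Alder reaction of a triazine or pyridazine with an alkyne in which dinitrogen leaves in the same kinetic step. From the saddle point the path followed at this level leads down to the aromatic ring and dinitrogen and passes the bicyclic adduct's geometry without stopping at a minimum.

Here the level is B3LYP-D3(BJ)/def2-SVP in the gas phase, energies are told in electronic energy and a barrier is measured from the complex of the two partners, save where something else is named. By bond order is meant the Wiberg bond order in the IAO basis, by charge the IAO charge.

How high is the barrier? The calculation gives a barrier that comes to 26.0 kcal/mol above the complex of the two partners, in electronic energy at B3LYP-D3(BJ)/def2-SVP in the gas phase. Beside it stands a barrier that comes to 28.2 kcal/mol above the complex of the two partners, in electronic energy at ωB97M-V/def2-TZVP//B3LYP-D3(BJ)/def2-SVP in the gas phase.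

Where on the path does the transition state lie? The transition state lies at 17% of the stretch of the path in which the bonds change. How much of the change in bond order has been made at that saddle point? The four forming and breaking bonds have made 21% of their change in bond order at the transition state, on average: by that measure (under 40% early, over 60% late) it is early; where it lies on the way, in per cent of the stretch, is another measure. How do single bonds stand against each other there? At the transition state, C3-N5 is less advanced than C7-C6. C3-C2 and N1-C7 are about equally far along at the transition state.

The atoms to look at are C3 and C7, each of which takes on one new bond and gives up one ring bond. Around C3 and C7, 17% into the stretch of the path in which the bonds change, the electronic energy at B3LYP-D3(BJ)/def2-SVP in the gas phase stands at 26.0 kcal/mol above the complex of the two partners; C3-C2 is 2.37 Å long (bond order 0.27), C7-C6 is 1.97 Å long (0.45), C3-N5 is 1.39 Å long (1.22), N1-C7 is 1.39 Å long (1.21).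

Do the bonds change together or one after the other? Along the path C3-N5 lags behind C7-C6. Along the path C3-C2 changes before N1-C7. Along the path N1-C7 and C3-N5 change together. The path runs in two stages through a single transition state, with no minimum between them.

At which point of the stretch does each bond reach half of its change? C7-C6 reaches half of its change at 26% of the stretch of the path in which the bonds change, and C3-C2 reaches half of its change at 37% of that stretch. C3-N5 reaches half of its change at 67% of that stretch, and N1-C7 reaches half of its change at 66% of that stretch.

The bonds to look at now are C3-N5 and N1-C7, the two that break. For these two bonds, 76% into the stretch of the path in which the bonds change, the electronic energy at B3LYP-D3(BJ)/def2-SVP in the gas phase stands at 18.0 kcal/mol below the complex of the two partners; C3-C2 is 1.48 Å long (bond order 1.10), C7-C6 is 1.45 Å long (1.17), C3-N5 is 1.84 Å long (0.49), N1-C7 is 1.85 Å long (0.49).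

The path goes on beyond the point at 76% of that stretch: the energy there is still 65.6 kcal/mol above the minimum at the product end of the path. Overall, the calculation finds a -83.6 kcal/mol reaction energy between the minima at the two ends of the path, in electronic energy at B3LYP-D3(BJ)/def2-SVP in the gas phase.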